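Given only two structures, the forecaster thought of a single shift running along a chain of six atoms. The step as drawn is `c1cc(/[CH:4]=[CH:5]/[O:1][CH2:9][C:3]#[CH:8])co1>>c1cc([C@H:4]([CH:8]=[C:3]=[CH2:9])[CH:5]=[O:1])co1`. On the left, a furan ring of five atoms bears C4, C4 is doubly bonded to C5, C5 carries the ether oxygen O1, and O1 leads through the methylene carbon C9 to C3, which is triply bonded to the terminal carbon C8. On the right, C4 is a saturated carbon that holds the furan ring, C5 and C8; C5 with O1 is an aldehyde group, and C8, C3 and C9 make up an allene. Read from the drawing, C4-C8 forms and O1-C9 breaks. In the same step C5-O1 rises to a double bond, C4-C5 drops to a single bond, C9-C3 rises to a double bond and C3-C8 drops to a double bond. The step drawn here, read from left to right, is a propargyl Claisen-type [3,3]-sigmatropic rearrangement to an allene.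

The forecaster reasoned that the barrier would depend on two opposing influences. It thought that a new bond to a linear alkyne carbon would cost energy, since that carbon would have to bend toward allene geometry. The forecaster argued that the furan ring on C4 would pull the other way. It reasoned that the ring would stabilize partial positive or radical character at C4 as the carbon-oxygen bond loosened. The forecaster concluded that the net barrier would lie somewhat above that of the simplest unsubstituted parent of this class. For the geometry, the forecaster assumed that the carbon-oxygen bond would be the shorter and stiffer of the two. It reasoned that the ether oxygen would be a good leaving partner, and that the forming C4-C8 distance would remain the longer one at the transition state. The forecaster inferred that the bond changes would stand near mid-way there, and that the transition state would therefore sit central on the path.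

Turning to the calculation, unless something else is named, an energy here is an electronic energy at B3LYP-D3(BJ)/def2-TZVP on geometries from B3LYP-D3(BJ)/def2-SVP in the gas phase, and a barrier is counted from the reactant at its lowest located minimum. The climb from the reactant comes out as a barrier in electronic energy above the reactant at its lowest located minimum at B3LYP-D3(BJ)/def2-TZVP//B3LYP-D3(BJ)/def2-SVP in the gas phase that comes to 25.1 kcal/mol. The blind forecast of 29.0 kcal/mol for the barrier in electronic energy above the reactant at its lowest located minimum at B3LYP-D3(BJ)/def2-TZVP//B3LYP-D3(BJ)/def2-SVP in the gas phase lies 3.9 kcal/mol over the calculated value. The step as a whole carries a reaction energy of -19.5 kcal/mol in electronic energy between the separate, relaxed molecules of the two sides at B3LYP-D3(BJ)/def2-TZVP//B3LYP-D3(BJ)/def2-SVP in the gas phase.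

Next comes the geometry of the new bond. Its course is traced by C4-C8 measuring 1.52 Å at the product end of the path and C4-C8 measuring 2.27 Å at the transition state. The forecast of 2.25 Å for C4-C8 is 0.02 Å shorter than the calculated value and counts as a hit. For the bond that breaks, the optimised structures give O1-C9 measuring 1.42 Å at the reactant end of the path and O1-C9 measuring 1.86 Å at the transition state. The forecast of 1.95 Å for O1-C9 is 0.09 Å longer than the calculated value and counts as a hit.

For the state of the bonds at the saddle point, charges are IAO charges and bond orders are Wiberg bond orders in the IAO basis, at B3LYP-D3(BJ)/def2-SVP. The transition state shows C4-C8 with a bond order of 0.29 at the transition state and O1-C9 with a bond order of 0.47. Within the chain the calculation also finds C5-O1 with a bond order of 1.39 and C4-C5 with a bond order of 1.44. The allene side of the chain has C9-C3 with a bond order of 1.38 and C3-C8 with a bond order of 2.46. The ether oxygen carries a charge of -0.32 e on O1 at the reactant end of the path and a charge of -0.40 e on O1 at the transition state. Its partner in the breaking bond, the methylene carbon, carries a charge of -0.05 e on C9 at the reactant end of the path and a charge of -0.13 e on C9 at the transition state.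

There remains the look of the transition state. The path has a single stage. C4-C8 stands at 29% of its change in bond order at the transition state, and O1-C9 stands at 50% of its change in bond order. On average the two forming and breaking bonds stand at 40% of their change in bond order. The blind forecast that the transition state would be central does not hold: the transition state is early.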